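The forecaster had the drawn reaction before it: `[CH2:7](CCC[N:5](C[C@]1(CF)CN(CC1)c1c(OC)c2c(c(=O)c(C(O)=O)cn2C2CC2)cc1F)C)[Br:9]>>C1CC[N+:5](C[C@]2(CCN(c3c(OC)c4c(c(=O)c(cn4C4CC4)C(O)=O)cc3F)C2)CF)(C)[CH2:7]1.[Br-:9]`. It had the list of changing bonds as well, and it saw no number from any calculation. The drawing shows a ring closure in which an amine displaces bromide from its own chain. The drawing itself settles a few things. N5 carries a methyl group, and C7 is the terminal carbon of a four-carbon chain on N5 and bears Br9. N5-C7 forms and C7-Br9 breaks. In the product, N5 carries a formal positive charge inside a five-membered ring, and Br9 stands apart as bromide.

What has to be weighed to estimate a barrier from such a drawing? The forecaster reasoned that two neutral centres would become a cation and an anion. It argued that this charge separation would be the main cost in the gas phase. It expected some relief from bromide as a good leaving group and from a primary carbon at C7. The forecaster thought N5 a fairly nucleophilic amine. It pictured a chain folded near the reacting geometry, so that bringing the reacting atoms together should cost little. It expected the five-membered closure to bend the approach at C7 and add some cost. And how should the transition state look? Because charge separation would earn little in the gas phase, the forecaster expected the bromide to be well out at the transition state. It expected the forming N5-C7 bond to be fairly short.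

What has to be settled next is where the numbers come from. A neural network potential named OrbMol v2 yielded the energies and geometries. Throughout, barriers count from the minimum on the reactant side, in gas-phase electronic energy.

What is the energy balance of the step? The computation returns a -2.7 kcal/mol reaction energy, from start to end of the path, the products staying together as an ion pair. And how high is the barrier between reactant and product? The saddle point gives a 27.7 kcal/mol barrier. The blind forecast of 22.0 kcal/mol for the barrier ended up 5.7 kcal/mol too low. A single initial conformer stands behind the barrier.

Lengths come next, and a sceptic wants a second measure beside them. Here, Wiberg bond orders stem from GFN2-xTB. Take the bond that breaks. The reactant has C7-Br9 measuring 1.95 Å in the path's first minimum. The saddle point shows a bond order of 0.52 for C7-Br9 in the transition structure and C7-Br9 measuring 2.54 Å in the transition structure. The guess of 2.60 Å for C7-Br9 turned out 0.06 Å too long.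

Now the bond that forms. The product has N5-C7 measuring 1.51 Å at the product end. The saddle point shows a bond order of 0.36 for N5-C7 in the transition state and N5-C7 measuring 1.99 Å at the saddle. The forecast of 2.05 Å for N5-C7 was 0.06 Å too long. The potential was fitted to ωB97M-V in def2-TZVPD.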